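The forecaster could see two drawn molecules, the product, and which bonds change. It saw no geometry, no energy and no charge from any calculation. The reaction as drawn is `C[C:7]#[N+:4][O-:8].CC[C:2]#[C:1]C(=O)OC>>CC[c:2]1[o:8][n:4][c:7](C)[c:1]1C(=O)OC`. For the names used from here on, partner A is `C[C:7]#[N+:4][O-:8]`, which bears N4, C7 and O8, and partner B is `CC[C:2]#[C:1]C(=O)OC`, which bears C1 and C2. Partner A is a chain of a methyl group, C7, N4 and O8, with a formal positive charge on N4 and a formal negative charge on O8. Partner B is an alkyne in which C1 carries the methyl ester group and C2 carries the ethyl group. In the product C7 is joined to C1 and O8 is joined to C2, so a ring of five atoms closes, with the ester group next to the carbon that bears the methyl group.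

The forecaster mistook C7 for the nucleophilic end of partner A, which is in fact O8, and mistook C1 for the electrophilic carbon of the alkyne, which is in fact C2, the one farther from the ester group. It expected the carbon-carbon contact to be the tighter of the two at the saddle point. The ethyl group was thought to get in the way of the incoming oxygen and to push electrons toward C2, so the oxygen-carbon gap should stay the wider one. For the barrier, the forecaster argued that the ester group should speed things up. It also thought that bending two straight units, the alkyne and the chain of partner A, would cost energy, and that starting from a bound pair of molecules would add an entropy price. The forecaster pictured both new bonds as still long at the top of the hill, with the finished ring a long way off, and it judged the saddle point to be early.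

Now to the optimised saddle point, where the reacting atoms form a ring of five. It is marked by a single imaginary frequency of 404i cm-1. The carbon-carbon contact comes out as C7-C1 measuring 2.29 Å at the transition state, against C7-C1 measuring 1.44 Å at the product end of the path. The blind forecast of 2.22 Å for C7-C1 at the transition state is 0.07 Å shorter than the calculated value and counts as a hit. The other new contact appears as O8-C2 measuring 2.24 Å, and in the finished ring as O8-C2 measuring 1.34 Å at the product end of the path. On this oxygen-carbon distance, the blind forecast of 2.42 Å for O8-C2 at the transition state is 0.18 Å longer than the calculated value.

Distances say only part of how much bonding is there. A word on definitions is needed here: the bond orders are of Wiberg's kind, in the IAO basis and the charges are IAO charges, at B3LYP-D3(BJ)/def2-SVP. In these terms, the bond order of C7-C1 at the transition state, 0.23, and that of O8-C2, 0.22, are about the same. The calculation also tells how much of the whole job is done: the two forming bonds have made 19% of their change in bond order on average at the transition state. As to where the saddle point lies on the way from partners to ring, the blind forecast that the transition state would be early holds: the saddle point is early.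

What remains is the cost. The convention for the energies: barriers are counted from the complex of the two partners; unless something else is named they are given in free energy (harmonic, 1 M), in the gas phase, at PBE0-D3(BJ)/def2-TZVP//B3LYP-D3(BJ)/def2-SVP. A look at the two bent partners comes before the barrier itself, and there the 15.9 kcal/mol of electronic energy to distort partner A, the 9.1 kcal/mol of electronic energy to distort partner B and the electronic interaction energy of -17.6 kcal/mol between them add up to the barrier of 7.4 kcal/mol in electronic energy above the separated molecules at B3LYP-D3(BJ)/def2-SVP in the gas phase. The ring, once closed, sits at a reaction energy in free energy (harmonic, 1 M) between the minima at the two ends of the path at PBE0-D3(BJ)/def2-TZVP//B3LYP-D3(BJ)/def2-SVP in the gas phase that comes to -74.0 kcal/mol. The climb that a chemist wants to know about is computed as a barrier in free energy (harmonic, 1 M) above the complex of the two partners at PBE0-D3(BJ)/def2-TZVP//B3LYP-D3(BJ)/def2-SVP in the gas phase that comes to 20.1 kcal/mol. The blind forecast of 19.5 kcal/mol for the barrier in free energy (harmonic, 1 M) above the complex of the two partners at PBE0-D3(BJ)/def2-TZVP//B3LYP-D3(BJ)/def2-SVP in the gas phase lies 0.6 kcal/mol under the calculated value and counts as a hit.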